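I start with what the forecaster had in hand. It saw the two drawn structures, the list of bonds that change, and the question. It saw no energy, no length and no bond order from any calculation. I put myself in the same seat and read the drawing.

The reactant is `N[C:9]1(C=O)[N:3]=[N:2][C-:7]=[NH+:4]1`. It is a five-membered ring. C9 is tetrahedral and carries an amino group and a formyl group. C9 is bonded to N3 on one side and to N4 on the other. N4 bears a hydrogen and a formal positive charge. C7 sits between N4 and N2 and bears the formal negative charge. The product is `N/[C:9](C=O)=[N:3]/[N:2]=[C:7]=[NH:4]`, an open chain with no formal charges. Only one bond is cut. N4-C9 breaks. In the drawing, C9-N3 rises to a double bond and C7-N2 rises to a double bond. N3-N2 drops to a single bond.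

Now the forecast. The forecaster reasoned that the lone pair on the anionic carbon could push around the ring and expel the protonated nitrogen. It expected the amino group to support C9 while the bond stretched. It thought that the ring already had the arrangement needed, so that the atoms would have to move only slightly. The forecaster judged that losing the charge separation and gaining new double bonds should release a great deal of energy. From that release it inferred that the transition state would come early, and that the breaking bond would be stretched only moderately there. The forecaster concluded that the barrier should be low, since the charged ring was thought to be unstable.

I go to the geometry. The optimised ring has N4-C9 at 1.49 Å at the reactant end of the path. At the saddle point I find N4-C9 at 1.97 Å at the transition state. On this distance, the forecast of 1.90 Å for N4-C9 was 0.07 Å too short, which counts as a hit.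

How far has the bond come electronically? A convention is needed: bond orders are Wiberg bond orders in the IAO basis and charges are IAO charges, at B3LYP-D3(BJ)/def2-SVP. The cleaving contact keeps an N4-C9 bond order of 0.39 at the transition state. In terms of progress, N4-C9 has made 56% of its change in bond order. The neighbours in the five-atom ring of reacting atoms show a C9-N3 bond order of 1.15 and an N3-N2 bond order of 1.74. On the other side stand a C7-N2 bond order of 1.14 and an N4-C7 bond order of 1.86. As for the path, the path has a single stage. The blind forecast that the transition state would be early does not hold: this is a central transition state.

Energy comes next. For the bookkeeping, barriers are counted from the minimum at the reactant end of the path; unless something else is named they are given in electronic energy, in the gas phase, at ωB97M-V/def2-TZVP//B3LYP-D3(BJ)/def2-SVP. The opening comes with a -35.8 kcal/mol reaction energy in electronic energy between the minima at the two ends of the path at ωB97M-V/def2-TZVP//B3LYP-D3(BJ)/def2-SVP in the gas phase. How high is the climb? The geometry level alone yields a 9.2 kcal/mol barrier in electronic energy above the minimum at the reactant end of the path at B3LYP-D3(BJ)/def2-SVP in the gas phase. A second functional returns a 16.6 kcal/mol barrier in electronic energy above the minimum at the reactant end of the path at M06-2X/def2-TZVP//B3LYP-D3(BJ)/def2-SVP in the gas phase. The reference value is a 17.2 kcal/mol barrier in electronic energy above the minimum at the reactant end of the path at ωB97M-V/def2-TZVP//B3LYP-D3(BJ)/def2-SVP in the gas phase. Regarding that height, the blind forecast of 10.0 kcal/mol for the barrier in electronic energy above the minimum at the reactant end of the path at ωB97M-V/def2-TZVP//B3LYP-D3(BJ)/def2-SVP in the gas phase was 7.2 kcal/mol too low.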